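Both cases start from the same azide, `CC(C)(C)[N:9]=[N+:7]=[N-:3]`, in which N9 carries the tert-butyl group, N7 stands in the middle and N3 is the free terminal nitrogen. The nitro member is drawn as `CC(C)(C)[N:9]=[N+:7]=[N-:3].C/[CH:1]=[CH:5]/[N+](=O)[O-]>>CC(C)(C)[N:9]1[N:7]=[N:3][C@@H:1](C)[C@@H:5]1[N+](=O)[O-]`, and the methyl member as `CC(C)(C)[N:9]=[N+:7]=[N-:3].C/[CH:5]=[CH:1]/C>>CC(C)(C)[N:9]1[N:7]=[N:3][C@@H:1](C)[C@@H:5]1C`. Each alkene is trans, and each has a methyl group on C1. The two reactions differ at C5 alone, which bears a nitro group in the one and a methyl group in the other. Two bonds form, N9-C5 and N3-C1, and a five-membered ring closes across the two alkene carbons. The varied group stands directly on an atom that takes on a new bond.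

The forecaster reasoned that the plain methyl alkene would offer the azide a weak frontier interaction. It reasoned that the nitro group would pull down the lowest unoccupied orbital of the alkene. The forecaster thought that the nitro group should stabilize the negative charge developing at C5. The forecaster judged that this stabilization should outweigh any cost of placing the group there. The forecaster concluded that the nitro member should have the lower barrier, and it guessed a figure for the gap.

What follows is electronic energy at ωB97M-V/def2-TZVP on geometries from B3LYP-D3(BJ)/def2-SVP in the gas phase, with each barrier counted from the separated molecules, wherever nothing else is named. The blind forecast that the nitro member would have the lower barrier holds: the barrier in electronic energy above the separated molecules at ωB97M-V/def2-TZVP//B3LYP-D3(BJ)/def2-SVP in the gas phase for the methyl member, 22.0 kcal/mol, is higher than that for the nitro member, 18.4 kcal/mol. On the size of the difference, the blind forecast of 5.0 kcal/mol for the gap by which the nitro member would lie below the other, both barriers taken in electronic energy above the separated molecules at ωB97M-V/def2-TZVP//B3LYP-D3(BJ)/def2-SVP in the gas phase, came out 1.4 kcal/mol too large, which counts as a hit. Read from one member to the other, the barrier in electronic energy above the separated molecules at ωB97M-V/def2-TZVP//B3LYP-D3(BJ)/def2-SVP in the gas phase of the nitro member lies 3.6 kcal/mol below that of the methyl member. Beside these stands a second pair of barriers: the barrier in electronic energy above the separated molecules at B3LYP-D3(BJ)/def2-SVP in the gas phase for the nitro member, 11.4 kcal/mol, is lower than that for the methyl member, 15.7 kcal/mol.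

The reacting atoms form a ring of five atoms at the transition state of each member. Two questions now apply to each new bond: how long it is, and how far it has come. The change stands on C5, and the inspection begins at that carbon. For the new bond at this atom, N9-C5 at the transition state of the methyl member, 2.18 Å, is longer than that bond at the transition state of the nitro member, 2.12 Å. The bond orders are of Wiberg's kind, in the IAO basis, at B3LYP-D3(BJ)/def2-SVP. On that measure, the share of its change in bond order that N9-C5 has made at the transition state of the methyl member, 32%, and that at the transition state of the nitro member, 33%, are about the same. At C1, the other alkene carbon, N3-C1 at the transition state of the nitro member, 1.99 Å, is shorter than that bond at the transition state of the methyl member, 2.09 Å. Here N3-C1 has covered 40% of the way to its product bond order at the transition state of the methyl member, and N3-C1 has covered 45% of the way to its product bond order at the transition state of the nitro member. Within each member, N9-C5 at the transition state of the methyl member, 2.18 Å, is longer than N3-C1, 2.09 Å, and N3-C1 at the transition state of the nitro member, 1.99 Å, is shorter than N9-C5, 2.12 Å. Along the path as a whole, the transition state is early in both members. Where the step ends, the reaction energy in electronic energy between the separate, relaxed molecules of the two sides at ωB97M-V/def2-TZVP//B3LYP-D3(BJ)/def2-SVP in the gas phase for the methyl member, -29.5 kcal/mol, is higher than that for the nitro member, -30.6 kcal/mol.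

Does the N3-C1 distance at the transition state go along with the barrier here? In this pair the lower barrier in electronic energy above the separated molecules at ωB97M-V/def2-TZVP//B3LYP-D3(BJ)/def2-SVP in the gas phase goes with the shorter N3-C1 distance at the transition state.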